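In `CN(C)C(=O)[C@H:2]1[CH2:8][N:3]1[N:1]=O>>CN(C)C(=O)[CH:2]=[CH2:8].O=[N+:1]=[N-:3]`, two bonds have to break, C2-N3 and C8-N3, and no new atom pair is joined. The reactant holds a three-membered ring. Both ring carbons stay bonded to each other, and C2-C8 rises to a double bond. N3 leaves the ring still attached to N1, which keeps its oxygen, and N3-N1 rises to a double bond. As drawn, from left to right, this step is a cheletropic loss of nitrous oxide from an N-nitrosoaziridine.

The two ring carbons differ in what they carry. C2 bears the dimethylamide group, whereas C8 is a methylene end, so the two breaking bonds are inequivalent. This raises the open questions. Do both ring bonds give way at one pace, or does one go sooner? Does the path pass through an intermediate? And how much of the journey lies behind the saddle point?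

The bond orders are of Wiberg's kind, in the IAO basis and the charges are IAO charges, at B3LYP-D3(BJ)/def2-SVP. The path starts with C2-N3 at 1.45 Å at the reactant end of the path and C8-N3 at 1.44 Å. The calculation finds a saddle point with a single imaginary frequency of 447i cm-1 and C2-N3 at 2.01 Å and C8-N3 at 1.60 Å at the transition state. Its two ring bonds carry C2-N3 with a bond order of 0.44 and C8-N3 with a bond order of 0.73. How far has each come? C2-N3 has made 52% of its change in bond order, while C8-N3 has made 24% of its change in bond order. Turning to the motion across the saddle point, C2-N3 makes up 78% of the stretching of the two breaking bonds in the imaginary mode. As for the sequence, along the path C2-N3 changes before C8-N3, and along the path the bonds change in one stage. The step has a synchronicity of 0.63 at the transition state.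

And the two bonds that end up double? Here the computed structure has C2-C8 with a bond order of 1.20 at the transition state and N3-N1 with a bond order of 1.50. Where between the two ends does this structure lie? The two breaking bonds have made 38% of their change in bond order on average, and the saddle point is early.

What does the departing nitrogen do with charge on the way? The calculation sets a charge of -0.12 e on N3 at the reactant end of the path beside a charge of -0.23 e on N3 at the transition state.

That leaves the height of the climb and the end of the step. Energies are given in electronic energy at ωB97M-V/def2-TZVP//B3LYP-D3(BJ)/def2-SVP in the gas phase, unless something else is named, and a barrier is counted from the reactant at its lowest located minimum. For this step the calculation gives a barrier of 29.4 kcal/mol in electronic energy above the reactant at its lowest located minimum at ωB97M-V/def2-TZVP//B3LYP-D3(BJ)/def2-SVP in the gas phase. The step ends with a reaction energy of -21.5 kcal/mol in electronic energy between the separate, relaxed molecules of the two sides at ωB97M-V/def2-TZVP//B3LYP-D3(BJ)/def2-SVP in the gas phase.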